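`[N-:7]=[N+:9]=[O:6].CS(=O)(=O)/[CH:3]=[CH:8]/C`

A methylsulfonyl group sits on C3 and a methyl group on C8 in the reaction `[N-:7]=[N+:9]=[O:6].CS(=O)(=O)/[CH:3]=[CH:8]/C>>CS(=O)(=O)[C@@H:3]1[O:6][N:9]=[N:7][C@H:8]1C`. The step drawn here, read from left to right, is a 1,3-dipolar cycloaddition of nitrous oxide to an alkene. Two molecules stand on the left. The alkene is a methyl sulfone: its sulfur atom carries two doubly bonded oxygen atoms and a methyl group, and its remaining bond runs to C3. C3 and C8 each hold one hydrogen, and the methylsulfonyl and methyl groups are drawn trans across the C3-C8 double bond. Nitrous oxide is a chain of three atoms: N9 stands in the centre with a formal positive charge, the terminal N7 bears a formal negative charge, and the terminal O6 is doubly bonded to N9. One neutral molecule stands on the right, a five-membered ring of C3, O6, N9, N7 and C8. Two bonds are new on the product side. O6-C3 forms, placing the ring oxygen on the carbon that bears the methylsulfonyl group. N7-C8 forms, placing a ring nitrogen on the carbon that bears the methyl group. C3-C8 drops to a single bond, and O6-N9 drops to a single bond. C3 and C8 are stereocentres in the product, each drawn with a defined configuration. Reaction energies are differences between the separate, relaxed molecules of the two sides; the comparison is of electronic energies in the gas phase; the two levels differ in how the energy is computed, not in the structures: the geometries are those of B3LYP-D3(BJ)/def2-SVP. From B3LYP/def2-SVP to B3LYP-D3(BJ)/def2-SVP this step's reaction energy goes from -3.9 kcal/mol to -9.2 kcal/mol: the reaction energy shifts by -5.3 kcal/mol. Among the 284 steps counted for this class, the median shift is -5.0 kcal/mol and eight of ten fall between -6.1 kcal/mol and -4.0 kcal/mol; this step, one of those counted, lies inside that span. With a further step of this class in hand, take 5.0 kcal/mol off the value at B3LYP/def2-SVP, and the result estimates that step's reaction energy at B3LYP-D3(BJ)/def2-SVP; 1.1 kcal/mol is the margin, as far as that span reaches from the median; such a margin covers the move from one level to the other and says nothing of the error left at the second. On this step: -3.9 kcal/mol less 5.0 kcal/mol gives -8.9 kcal/mol, against -9.2 kcal/mol at B3LYP-D3(BJ)/def2-SVP, a gap of 0.3 kcal/mol, inside the margin; without the median shift the two values lie 5.3 kcal/mol apart.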